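The question is how high the barrier of the step `N#C[C:6]1=[C:7](c2cccnc2)[O:5][C:3](=[O:8])[C:10]1=[O:2]>>N#C[C:6]([C:7](c1cccnc1)=[O:5])=[C:10]=[O:2].[C-:3]#[O+:8]` stands, and what that number depends on.

In the five-membered ring of `N#C[C:6]1=[C:7](c2cccnc2)[O:5][C:3](=[O:8])[C:10]1=[O:2]`, C3 bears the carbonyl oxygen O8 and sits between the ring oxygen O5 and C10. C10 bears the carbonyl oxygen O2. C6, next to C10, bears the cyano group. C7 bears the pyridyl ring and is bonded to O5, and a double bond joins C6 to C7. As drawn, O5-C3 and C3-C10 break, so C3 departs with O8. O5-C7 rises to a double bond, C10-C6 rises to a double bond, and C6-C7 drops to a single bond.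

As drawn, from left to right, this step is a loss of carbon monoxide from a furan-2,3-dione to an alpha-oxoketene.

From these structures the forecaster reasoned that nothing would force the ring apart. It thought the step would be driven by turning two single bonds into the triple bond of carbon monoxide and the ketene. The forecaster expected the cyano group to lower the barrier a little by stabilizing the emerging ketene. The forecaster argued that the ketene would be high in energy and that the reactant would give up its cyclic conjugation. The forecaster concluded that the reaction should be slightly uphill in electronic energy.

The level is ωB97M-V/def2-TZVP//B3LYP-D3(BJ)/def2-SVP in the gas phase, the energies are given in electronic energy and a barrier is counted from the reactant at its lowest located minimum, unless something else is named.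

The calculation arrives at a barrier that comes to 28.5 kcal/mol above the reactant at its lowest located minimum, in electronic energy at ωB97M-V/def2-TZVP//B3LYP-D3(BJ)/def2-SVP in the gas phase. The blind forecast of 29.0 kcal/mol for the barrier in electronic energy above the reactant at its lowest located minimum at ωB97M-V/def2-TZVP//B3LYP-D3(BJ)/def2-SVP in the gas phase came out 0.5 kcal/mol too high, which counts as a hit.

Other kinds of energy give other numbers for this saddle point. Zero-point energy enters with a barrier that comes to 25.5 kcal/mol above the reactant at its lowest located minimum, in electronic energy with zero-point energy at ωB97M-V/def2-TZVP//B3LYP-D3(BJ)/def2-SVP in the gas phase. Enthalpy comes next, with a barrier that comes to 26.4 kcal/mol above the reactant at its lowest located minimum, in enthalpy at ωB97M-V/def2-TZVP//B3LYP-D3(BJ)/def2-SVP in the gas phase. The harmonic treatment of free energy yields a barrier that comes to 24.2 kcal/mol above the reactant at its lowest located minimum, in free energy (harmonic, 1 atm) at ωB97M-V/def2-TZVP//B3LYP-D3(BJ)/def2-SVP in the gas phase.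

The treatment of low modes after Grimme places each vibration's entropy between that of a harmonic oscillator and that of a free rotor, closer to the rotor the softer the vibration, while zero-point energy and enthalpy stay harmonic. This treatment yields a barrier that comes to 24.6 kcal/mol above the reactant at its lowest located minimum, in free energy (low modes after Grimme, 1 atm) at ωB97M-V/def2-TZVP//B3LYP-D3(BJ)/def2-SVP in the gas phase.

The molar standard state comes last among the kinds of energy. In the harmonic treatment it gives a barrier that comes to 24.2 kcal/mol above the reactant at its lowest located minimum, in free energy (harmonic, 1 M) at ωB97M-V/def2-TZVP//B3LYP-D3(BJ)/def2-SVP in the gas phase. With the treatment of low modes it gives a barrier that comes to 24.6 kcal/mol above the reactant at its lowest located minimum, in free energy (low modes after Grimme, 1 M) at ωB97M-V/def2-TZVP//B3LYP-D3(BJ)/def2-SVP in the gas phase.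

The path has a starting point of its own, and there the calculation has a barrier that comes to 28.5 kcal/mol above the minimum at the reactant end of the path, in electronic energy at ωB97M-V/def2-TZVP//B3LYP-D3(BJ)/def2-SVP in the gas phase.

What remains is where the step leads. The path closes with a reaction energy of 14.5 kcal/mol between the minima at the two ends of the path, in electronic energy at ωB97M-V/def2-TZVP//B3LYP-D3(BJ)/def2-SVP in the gas phase. The geometry level has a reaction energy of 23.1 kcal/mol between the minima at the two ends of the path, in electronic energy at B3LYP-D3(BJ)/def2-SVP in the gas phase. Full separation gives a reaction energy of 16.7 kcal/mol between the separate, relaxed molecules of the two sides, in electronic energy at ωB97M-V/def2-TZVP//B3LYP-D3(BJ)/def2-SVP in the gas phase. The blind forecast of 4.0 kcal/mol for the reaction energy in electronic energy between the separate, relaxed molecules of the two sides at ωB97M-V/def2-TZVP//B3LYP-D3(BJ)/def2-SVP in the gas phase came out 12.7 kcal/mol too low.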